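`CS[C:7](=[S:1])[O:5][c:6]1ccccc1-c1ccc(Br)cc1>>CS[C:7]([S:1][c:6]1ccccc1-c1ccc(Br)cc1)=[O:5]`

`CS[C:7](=[S:1])[O:5][c:6]1ccccc1C(F)(F)F>>CS[C:7]([S:1][c:6]1ccccc1C(F)(F)F)=[O:5]`

Each of the two reactions drawn here, read from left to right, is a 1,3 shift of an aryl group from oxygen to sulfur in O-aryl thiono compounds.

Both reactions share one reacting core. In each reactant the central carbon C7 has three neighbours: the sulfur of a methylsulfanyl group, the sulfur S1 joined by a double bond, and the oxygen O5 joined by a single bond. O5 is also bonded to C6, a carbon of a benzene ring, and each reactant is a dithiocarbonate with this aryl group on oxygen. The bonds change in the same way in both reactions. The bond C6-S1 forms and the bond C6-O5 breaks. C7-S1 drops to a single bond, and O5-C7 rises to a double bond. The methylsulfanyl group stays on C7.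

The one group that differs stands on the ring carbon next to C6, and this carbon neither gains nor loses a bond as drawn. In the 4-bromophenyl member that group is a second benzene ring, attached by a single bond and carrying bromine on the carbon opposite the link. In the trifluoromethyl member it is a carbon bearing three fluorine atoms. Each product is again a dithiocarbonate: C7 carries the methylsulfanyl group, a double bond to O5 and a single bond to S1, and S1 is bonded to C6 of the aryl ring. The varied group stays on the ring carbon next to C6.

The two barriers have the same kind of zero: the reactant at its lowest located minimum; every barrier below is an electronic energy at B3LYP-D3(BJ)/def2-SVP; each structure is the one optimised in the gas phase, with the solvent model added by a single-point calculation; gaps of 1.0 kcal/mol or less are left uncalled.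

For the 4-bromophenyl member the barrier in the gas phase is 40.8 kcal/mol, for the trifluoromethyl member it is 40.2 kcal/mol; the gap, 0.6 kcal/mol, is too close to call.

The 4-bromophenyl member comes to a barrier of 42.0 kcal/mol in a conductor-like polarizable continuum model of acetonitrile, the trifluoromethyl member to one of 40.7 kcal/mol: the trifluoromethyl member has the lower barrier, by 1.3 kcal/mol.

Set against the gas phase, the conductor-like model of acetonitrile moves the 4-bromophenyl member's barrier by +1.2 kcal/mol and the trifluoromethyl member's by +0.5 kcal/mol: the gap (the trifluoromethyl member's barrier less the 4-bromophenyl member's) goes from -0.6 kcal/mol to -1.3 kcal/mol and so moves by 0.7 kcal/mol.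

For the 160 pairs counted in this class, which 145 reactions make up, a gap moves by 0.2 kcal/mol in the median where a barrier moves by 0.3 kcal/mol (sizes alone), and by 0.6 kcal/mol or less in eight pairs of ten; of the 41 pairs whose gap is called in the gas phase, the order in the conductor-like model of acetonitrile is the same in 31, the reverse in none and too close to call in 10; this pair is among those counted.

When a further pair of the class is taken up, the estimate of the gap in the conductor-like model of acetonitrile is the gap in the gas phase, to within 0.6 kcal/mol in eight cases of ten; a barrier by itself moves by 0.3 kcal/mol in the median, more than a gap (0.2 kcal/mol) but less than twice as far; how true the continuum model is lies outside these numbers.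

For this pair the gap's move is 0.7 kcal/mol: beyond the 0.6 kcal/mol that covers eight cases of ten; too close to call in the gas phase, the pair's order is called in the conductor-like model of acetonitrile: the trifluoromethyl member has the lower barrier.

How often such an estimate holds was counted on some computed cases of the class; for further cases it may hold less often.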